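`N#Cc1cccc(-[c:5]2[n:11][n:8][cH:9][n:4][n:3]2)c1.CO[C:7]#[CH:2]>>CO[C:7]1=[CH:2][C@H:9]2[N:8]=[N:11][C@:5]1(c1cccc(C#N)c1)[N:3]=[N:4]2`

`Br[c:5]1[n:11][n:8][cH:9][n:4][n:3]1.CO[C:7]#[CH:2]>>CO[C:7]1=[CH:2][C@@H:9]2[N:8]=[N:11][C@@:5]1(Br)[N:3]=[N:4]2`

One class holds both reactions shown: taken from left to right as drawn, either one is a Diels-Alder reaction of an azine with an alkyne.

The single change between the two structures stands on C5: the 3-cyanophenyl member carries a 3-cyanophenyl group there, the bromo member a bromine atom. On the left-hand side of each reaction stand two molecules. One is a six-membered ring of the atoms C5, N11, N8, C9, N4 and N3, with hydrogen on C9. The other is an alkyne whose C7 bears the methoxy group and whose C2 bears hydrogen. The right-hand side of each reaction is one molecule, a bicycle with C5 and C9 as bridgeheads, joined by three bridges of two atoms each: N3-N4, N11-N8 and C7-C2. Two new bonds are present there, C5-C7 and C9-C2, and no bond between labelled atoms is gone. C7-C2, a triple bond on the left, is a double bond on the right. N3-N4 and N11-N8 are double bonds on the right, and C5-N3, C5-N11, N4-C9 and N8-C9 are single bonds there. The changed group stands on C5 on both sides, an atom whose bonds change. In the bromo member the bromine atom is bonded directly to C5; in the 3-cyanophenyl member a ring carbon of the phenyl group is bonded to C5, and the cyano group lies further off, meta to that carbon.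

For both members the reaction energy is taken between the separate, relaxed molecules of the two sides, right-hand side less left-hand side; lower means more negative or less positive, and a lower member is named only where the two differ by more than 1.0 kcal/mol; what is compared throughout is the electronic reaction energy at B3LYP-D3(BJ)/def2-SVP; the same structures, those optimised in the gas phase, are used in both media. In the gas phase, -44.5 kcal/mol is computed as the reaction energy of the 3-cyanophenyl member, -46.9 kcal/mol as that of the bromo member: the bromo member is lower in reaction energy by 2.4 kcal/mol. For the reaction energy in a conductor-like polarizable continuum model of toluene the calculation returns -42.9 kcal/mol for the 3-cyanophenyl member and -45.3 kcal/mol for the bromo member: a difference of 2.4 kcal/mol, and the bromo member lies lower. The difference, the bromo member's reaction energy less the 3-cyanophenyl member's, is what a formal exchange would cost or give: the bromo member's reaction forwards together with the 3-cyanophenyl member's backwards. Putting the conductor-like model of toluene in place of the gas phase shifts the 3-cyanophenyl member's reaction energy by +1.6 kcal/mol and the bromo member's by +1.6 kcal/mol; the difference is -2.4 kcal/mol both times: unchanged to the tenth. From 84 reactions of this class 100 pairs were formed and counted: by size, reaction energies shift by 1.9 kcal/mol in the median and differences change by 0.2 kcal/mol; eight in ten differences change by no more than 0.4 kcal/mol; of 82 pairs with a lower member in the gas phase, that member is still the lower in the conductor-like model of toluene in 78, the other one in none, and the call is too close in 4; the pairs counted for the class include this pair. Given a further pair from this class, take the difference in the conductor-like model of toluene to be its value in the gas phase: within 0.4 kcal/mol of that value eight times out of ten; the lower member stays the lower in 78 of 82 pairs that can be ranked; single reaction energies are shifted at least twice as much, 1.9 kcal/mol against 0.2 kcal/mol in the median; the 0.4 kcal/mol reflects how the differences scatter, not how accurate the continuum model is. In this pair the difference is the same to the tenth at both settings, within the rule's 0.4 kcal/mol; and the bromo member keeps the lower reaction energy from the gas phase to the conductor-like model of toluene.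

How often such an estimate holds was counted on some computed cases of the class; for further cases it may hold less often.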